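On seeing `C=[C:8]([CH:2]=O)[CH:4](C)[O:1]N` next to `C=[C:8]=[CH:4]C` and `N[O:1][CH:2]=O`, the forecaster pictured a single four-centre event. The drawn structures say what has to happen. O1 sits on the saturated carbon C4 and carries the amino group. The aldehyde carbon C2 hangs on the alkene carbon C8. C2-O1 forms, C8-C2 breaks, C4-O1 breaks, and C4-C8 rises to a double bond. The labelled reaction is `C=[C:8]([CH:2]=O)[CH:4](C)[O:1]N>>C=[C:8]=[CH:4]C.N[O:1][CH:2]=O`.

What would somebody with the structures alone make of this? The forecaster reasoned that so small a cycle of reacting atoms would deny the electrons a comfortable geometry, so the climb should be costly. The forecaster thought that the electrophilic aldehyde carbon would ease the arrival of the oxygen, and that the amino group would make O1 both a passable leaving group and a passable nucleophile. It reasoned that building an allene would cost energy. Weighing these, it expected the two ends of the step to lie close in energy, so the saddle point should stand midway. At such a midpoint the new carbon-oxygen bond was expected to be long still, and the carbon-carbon bond to the aldehyde group should be stretched beyond its normal length.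

What must be known to test this? To begin with, the geometry of the four-membered ring at the saddle point. How close has O1 come to C2? The optimised structure has a C2-O1 distance of 1.56 Å at the transition state, set against a C2-O1 distance of 1.35 Å at the product end of the path. The blind forecast of 1.95 Å for C2-O1 at the transition state is 0.39 Å longer than the calculated value.

How much has the carbon-carbon bond given way? It starts from a C8-C2 distance of 1.50 Å at the reactant end of the path, and the saddle point shows a C8-C2 distance of 1.67 Å at the transition state. For this second length, the forecast of 2.05 Å for C8-C2 is 0.38 Å longer than the calculated value.

The third bond of the ring was given no length by the forecaster, yet the picture needs it. In the calculation there is a C4-O1 distance of 1.43 Å at the reactant end of the path and then a C4-O1 distance of 2.17 Å at the transition state.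

Lengths alone do not tell how much bonding is left. A convention is needed here: bond orders are Wiberg bond orders in the IAO basis and charges are IAO charges, at B3LYP-D3(BJ)/def2-SVP. With it, the saddle point carries a C2-O1 bond order of 0.68 at the transition state and a C8-C2 bond order of 0.68. Between the two breaking bonds, the bond order of C4-O1 at the transition state, 0.24, is smaller than that of C8-C2, 0.68. Counted as progress, C2-O1 has covered 63% of the way to its product bond order at the transition state, while C8-C2 has covered 33% of the way to its product bond order. For the oxygen leaving C4, C4-O1 has covered 74% of the way to its product bond order. The bond between C4 and C8 stands at a C4-C8 bond order of 1.29. What of the sequence? Along the path C4-O1 changes before C8-C2, and along the path C8-C2 lags behind C2-O1. The path has a single stage.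

Where, then, does the saddle point stand between the two ends? As an average, the three forming and breaking bonds have made 57% of their change in bond order on average at the transition state. On its position: the blind forecast that the transition state would be central holds: the saddle point is central.

Does charge pile up anywhere in the ring? The computed charges show C2 with a charge of 0.25 e at the reactant end of the path and C2 with a charge of 0.31 e at the transition state. The oxygen appears as O1 with a charge of -0.34 e at the reactant end of the path and O1 with a charge of -0.33 e at the transition state.

Only the energies remain, and they need their convention stated: unless something else is named, an energy here is an electronic energy at M06-2X/def2-TZVP on geometries from B3LYP-D3(BJ)/def2-SVP in the gas phase, and a barrier is counted from the minimum at the reactant end of the path. How do the two ends compare? The calculation finds a reaction energy in electronic energy between the minima at the two ends of the path at M06-2X/def2-TZVP//B3LYP-D3(BJ)/def2-SVP in the gas phase that comes to 19.3 kcal/mol. At this level the step is more uphill than the forecaster expected when it put the two ends close in energy. How high is the climb, and does the answer depend on the functional? One functional yields a barrier of 62.6 kcal/mol in electronic energy above the minimum at the reactant end of the path at B3LYP-D3(BJ)/def2-SVP in the gas phase. A second puts it at a barrier of 68.8 kcal/mol in electronic energy above the minimum at the reactant end of the path at ωB97M-V/def2-TZVP//B3LYP-D3(BJ)/def2-SVP in the gas phase. The third comes to a barrier of 70.4 kcal/mol in electronic energy above the minimum at the reactant end of the path at M06-2X/def2-TZVP//B3LYP-D3(BJ)/def2-SVP in the gas phase. The blind forecast of 45.0 kcal/mol for the barrier in electronic energy above the minimum at the reactant end of the path at M06-2X/def2-TZVP//B3LYP-D3(BJ)/def2-SVP in the gas phase lies 25.4 kcal/mol under the calculated value.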